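Start with what the drawing gives. The starting material is `[N-:3]=[N+:5]=[N:1][c:7]1ccc(-c2ncco2)c[n:6]1`. On C7 of the pyridine stands an azide group, joined through N1, with N5 in the middle of the chain and N3 at its end; N5 carries the formal plus charge and N3 the formal minus. Right beside C7 in the ring is the ring nitrogen N6, which carries no substituent. The other ring neighbour of C7 is a plain carbon with one hydrogen, and the carbon on the far side of N6 also has one hydrogen. The azide end and the pyridine nitrogen are linked through a short chain: N3, N5, N1, C7, N6. The one other group is an oxazole ring, attached through the carbon between its oxygen and its nitrogen to the pyridine carbon directly across the ring from C7. The molecule is therefore a six-membered pyridine and a five-membered oxazole joined by a single bond, plus the azide chain.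

The reaction is a ring closure within this one molecule. The new bond N6-N3 forms, joining the end of the azide to the pyridine nitrogen, and no bond breaks. C7-N1 gains double-bond character. N5-N3, drawn as a double bond in the azide, stays in place and becomes a ring bond.

The product is `c1coc(-c2cc[c:7]3[n:1][n:5][n:3][n:6]3c2)n1`, an isomer of the starting material with no formal charges as drawn. Its new tetrazole ring has five atoms, four nitrogens and one carbon, and shares an edge with the six-membered ring. N6 ends up at the ring fusion, bonded to C7, N3 and the ring carbon with one hydrogen, and C7 is the other fusion atom. The oxazole stays on the same carbon, across the six-membered ring from C7.

A card of this reaction's class is counted over 53 reactions that we have computed ourselves, each with a path that joins its two ends; each is, as drawn, an azide-tetrazole ring closure; all of them start from a 2-azidopyridine with a group at position 5. A barrier counts from the minimum at the reactant end of the path; all energies are electronic, at ωB97M-V/def2-TZVP//B3LYP-D3(BJ)/def2-SVP in the gas phase. The card's median barrier is 20.2 kcal/mol, and eight of ten of its barriers lie between 19.9 kcal/mol and 20.5 kcal/mol. With each member left out in turn, the median of the others misses its barrier by 0.2 kcal/mol on the mean and comes within two kcal/mol for 100% of them. This reaction's own estimate, made without it, is 20.2 kcal/mol. The barrier from the calculation itself is 20.2 kcal/mol. This barrier lies inside the span in which eight of ten of the card's barriers lie. The estimate came out exactly right, to the tenth; the card's mean error is 0.2 kcal/mol. At the saddle point, for N6-N3 eight of ten of the card's reactions have 1.97 Å to 1.98 Å, the card estimates 1.98 Å, and the calculation gives 1.97 Å. As judged by how far its bonds have changed, the saddle point is early.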